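`Fc1ccc([C:5]#[N+:9][CH2-:4])cc1.COCC[C:6]#[CH:8]`

Notes to self on one swapped group. Both reactions start from the same partner, `[CH2-:4][N+:9]#[C:5]c1ccc(F)cc1`: C4 is the methylene end with the formal negative charge, N9 has the formal positive charge, and C5 bears the fluorophenyl ring. The other partner is a terminal alkyne, with C8 at the hydrogen-bearing end and C6 as the internal carbon. As drawn, the methoxymethyl member is `Fc1ccc([C:5]#[N+:9][CH2-:4])cc1.COCC[C:6]#[CH:8]>>COCC[C:6]1=[CH:8][CH2:4][N:9]=[C:5]1c1ccc(F)cc1` and the oxazol-2-yl member is `Fc1ccc([C:5]#[N+:9][CH2-:4])cc1.c1coc(C[C:6]#[CH:8])n1>>Fc1ccc([C:5]2=[N:9][CH2:4][CH:8]=[C:6]2Cc2ncco2)cc1`. Two bonds form, C4-C8 and C5-C6. The product is a five-membered ring.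

The varied group stands on C6, a carbon that gains a bond. The carbon directly on C6 is a methylene in both members, and the difference starts at the next atom out. One chain continues through a second methylene to the methyl ether oxygen. The other goes straight to the oxazole ring, joined at its carbon between oxygen and nitrogen.

The forecaster reasoned that C4 would act as the nucleophilic end. It reasoned that the encounter would hang mainly on how willing the alkyne is to accept electron density at C8. Both groups were expected to act through saturated carbon, by induction. The forecaster judged that the methoxy oxygen would pull only weakly from two carbons away. It reasoned that the electron-poor oxazole would pull harder from one bond closer to C6. That should lower the unoccupied orbital of the alkyne and ease bond formation at both ends. The forecaster thought the oxazole nitrogen might also make a weak stabilizing contact with the positive part of the dipole. The forecaster expected the oxazol-2-yl member to have the lower barrier, and it also guessed the size of the gap.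

The level is ωB97M-V/def2-TZVP//B3LYP-D3(BJ)/def2-SVP in the gas phase, the energies are given in electronic energy and a barrier is counted from the separated molecules, unless something else is named. On the direction of the effect, the blind forecast that the oxazol-2-yl member would have the lower barrier holds: the barrier in electronic energy above the separated molecules at ωB97M-V/def2-TZVP//B3LYP-D3(BJ)/def2-SVP in the gas phase for the oxazol-2-yl member, 5.5 kcal/mol, is lower than that for the methoxymethyl member, 9.5 kcal/mol. The blind forecast of 1.2 kcal/mol for the gap by which the oxazol-2-yl member would lie below the other, both barriers taken in electronic energy above the separated molecules at ωB97M-V/def2-TZVP//B3LYP-D3(BJ)/def2-SVP in the gas phase, came out 2.8 kcal/mol too small. In the calculation, the barrier in electronic energy above the separated molecules at ωB97M-V/def2-TZVP//B3LYP-D3(BJ)/def2-SVP in the gas phase of the oxazol-2-yl member lies 4.0 kcal/mol below that of the methoxymethyl member.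

Now the two transition states. By bond order is meant the Wiberg bond order in the IAO basis, by charge the IAO charge, at B3LYP-D3(BJ)/def2-SVP. The group stands on C6. The bond to ask about next is C5-C6: C5-C6 at the transition state of the methoxymethyl member, 2.46 Å, is shorter than that bond at the transition state of the oxazol-2-yl member, 2.50 Å. Then comes C4-C8, at the other alkyne carbon: C4-C8 at the transition state of the methoxymethyl member, 2.46 Å, is longer than that bond at the transition state of the oxazol-2-yl member, 2.42 Å. Read within each member, C5-C6 at the transition state of the methoxymethyl member, 2.46 Å, and C4-C8, 2.46 Å, are about the same, while C5-C6 at the transition state of the oxazol-2-yl member, 2.50 Å, is longer than C4-C8, 2.42 Å. In terms of progress, at the transition state of the methoxymethyl member, C4-C8 and C5-C6 are about equally far along, and at the transition state of the oxazol-2-yl member, C4-C8 and C5-C6 are about equally far along. Along the path, the transition state is early in both members.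

Next, the atoms. On C5, the carbon with the fluorophenyl ring, the charge on C5 at the transition state of the oxazol-2-yl member, 0.01 e, is more negative than that at the transition state of the methoxymethyl member, 0.04 e. The two members are about the same in the charge on C4, the charge on C6 and the charge on C8, all at the transition state.

Then the end of the step, the closed ring: the reaction energy in electronic energy between the separate, relaxed molecules of the two sides at ωB97M-V/def2-TZVP//B3LYP-D3(BJ)/def2-SVP in the gas phase for the oxazol-2-yl member, -97.1 kcal/mol, is lower than that for the methoxymethyl member, -93.0 kcal/mol.

The level used for the geometries has its own pair of barriers: the barrier in electronic energy above the separated molecules at B3LYP-D3(BJ)/def2-SVP in the gas phase for the oxazol-2-yl member, 2.4 kcal/mol, is lower than that for the methoxymethyl member, 6.2 kcal/mol.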